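Start with the ring of atoms in which the bonds change, and to find it, read the step as drawn: `CC(C)[C:2]#[N+:6][O-:3].CC(=O)[C:9]#[CH:5]>>CC(=O)[c:9]1[c:2](C(C)C)[n:6][o:3][cH:5]1`. What do you see on the left? In the first molecule, C2 carries the isopropyl group and is triple-bonded to N6; N6 holds O3, with a formal plus charge on N6 and a formal minus charge on O3. The second molecule is an alkyne: C9 bears the acetyl group, and C5 is its end carbon, with one hydrogen on it. And on the right? The product has a ring of five atoms, with the acetyl group on C9, the isopropyl group on C2, and the hydrogen on C5.

Which atoms meet? C2 meets C9, and O3 meets C5. So two bonds form, C2-C9 and O3-C5. Walk round the atoms: C2 to N6, N6 to O3, O3 to C5, C5 to C9, and C9 back to C2. At the saddle point, these reacting atoms form a ring of five atoms.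

The step drawn here, read from left to right, is a 1,3-dipolar cycloaddition of a nitrile oxide to an alkyne.

Where do your structures come from? The saddle point and the minima on both sides were optimised at B3LYP-D3(BJ)/def2-SVP, and every other level you meet here is a single point on those structures. Two questions are open. How high is this barrier at each level? And what reaction energy does each level give?

Here the level is B3LYP-D3(BJ)/def2-SVP in the gas phase, energies are told in electronic energy and a barrier is measured from the separated molecules, save where something else is named.

Take the shifts before the barriers, one level at a time, and begin with the level that keeps the same basis set and drops the dispersion term from its name. In electronic energy in the gas phase, the change from B3LYP-D3(BJ)/def2-SVP to B3LYP/def2-SVP//B3LYP-D3(BJ)/def2-SVP raises the barrier, counted from the separated molecules, by 6.8 kcal/mol.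

Next come two levels that share one functional, each with its own basis set. For the first of them, in electronic energy in the gas phase, the change from B3LYP-D3(BJ)/def2-SVP to M06-2X/6-311+G(d,p)//B3LYP-D3(BJ)/def2-SVP raises the barrier, counted from the separated molecules, by 5.6 kcal/mol. For the second, in electronic energy in the gas phase, the change from B3LYP-D3(BJ)/def2-SVP to M06-2X/def2-TZVP//B3LYP-D3(BJ)/def2-SVP raises the barrier, counted from the separated molecules, by 7.3 kcal/mol.

The remaining pair also shares one functional and differs in basis set. Taking the first, in electronic energy in the gas phase, the change from B3LYP-D3(BJ)/def2-SVP to ωB97X-D/def2-SVP//B3LYP-D3(BJ)/def2-SVP raises the barrier, counted from the separated molecules, by 3.8 kcal/mol. For its partner, in electronic energy in the gas phase, the change from B3LYP-D3(BJ)/def2-SVP to ωB97X-D/def2-TZVP//B3LYP-D3(BJ)/def2-SVP raises the barrier, counted from the separated molecules, by 7.1 kcal/mol.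

And the barriers themselves, in the same order of levels? Here one set of structures, the saddle point and the minima on both sides as optimised at B3LYP-D3(BJ)/def2-SVP, gives a barrier in electronic energy above the separated molecules in the gas phase of 4.8 kcal/mol at B3LYP-D3(BJ)/def2-SVP, 11.6 kcal/mol at B3LYP/def2-SVP, 10.4 kcal/mol at M06-2X/6-311+G(d,p), 12.1 kcal/mol at M06-2X/def2-TZVP, 8.6 kcal/mol at ωB97X-D/def2-SVP and 11.9 kcal/mol at ωB97X-D/def2-TZVP.

Now the reaction energies, again level by level and in the same order. The calculation opens with a -86.8 kcal/mol reaction energy between the separate, relaxed molecules of the two sides, in electronic energy at B3LYP-D3(BJ)/def2-SVP in the gas phase. Next comes a -79.5 kcal/mol reaction energy between the separate, relaxed molecules of the two sides, in electronic energy at B3LYP/def2-SVP//B3LYP-D3(BJ)/def2-SVP in the gas phase. The following pair starts with a -85.6 kcal/mol reaction energy between the separate, relaxed molecules of the two sides, in electronic energy at M06-2X/6-311+G(d,p)//B3LYP-D3(BJ)/def2-SVP in the gas phase. Its partner has a -84.2 kcal/mol reaction energy between the separate, relaxed molecules of the two sides, in electronic energy at M06-2X/def2-TZVP//B3LYP-D3(BJ)/def2-SVP in the gas phase. The remaining pair starts with a -92.2 kcal/mol reaction energy between the separate, relaxed molecules of the two sides, in electronic energy at ωB97X-D/def2-SVP//B3LYP-D3(BJ)/def2-SVP in the gas phase. Its partner has a -85.6 kcal/mol reaction energy between the separate, relaxed molecules of the two sides, in electronic energy at ωB97X-D/def2-TZVP//B3LYP-D3(BJ)/def2-SVP in the gas phase.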